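In `C[SiH:8](C)[CH2:1]/[CH:9]=[CH:6]/Oc1ccccc1>>C[SiH:8](C)[C@H:6](Oc1ccccc1)[CH:9]=[CH2:1]`, Si8-C6 has to be made and Si8-C1 broken: what does this step look like, and what barrier does it have?

As drawn, from left to right, this step is a 1,3-silyl shift of an allylsilane.

Read the reactant, `C[SiH:8](C)[CH2:1]/[CH:9]=[CH:6]/Oc1ccccc1`, from silicon outward. Si8 bears two methyl groups and one hydrogen, and its fourth bond runs to C1. C1 is a methylene carbon with two hydrogens, joined by a single bond to C9. C9 carries one hydrogen and stands in a double bond to C6, drawn trans, with C1 and the phenoxy oxygen on opposite sides. C6 carries one hydrogen and that oxygen, which links it to an unsubstituted benzene ring. The reacting carbons are a chain of three, C1, C9 and C6, with silicon on one end.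

Silicon changes ends of that chain: Si8-C1 breaks and Si8-C6 forms, so one bond is lost and one is new, both at Si8. Si8 keeps its two methyl groups and its hydrogen. In the same step, C1-C9 rises to a double bond and C9-C6 drops to a single bond. The phenoxy oxygen stays on C6, and the benzene ring takes part in none of the bonds that change.

The product, `[CH2:1]=[CH:9][C@@H:6](Oc1ccccc1)[SiH:8](C)C`, holds the new Si8-C6 bond and a terminal double bond between C9 and C1. C6 now bears silicon, the phenoxy oxygen, C9 and one hydrogen, four different groups, so it is a stereocentre, drawn as one enantiomer.

Electronic energies in the gas phase, barriers from the reactant at its lowest located minimum; both levels on geometries from B3LYP-D3(BJ)/def2-SVP.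

-1.4 kcal/mol: by so much this step's barrier moves from B3LYP-D3(BJ)/def2-SVP, 53.1 kcal/mol, to ωB97M-V/def2-TZVP, 51.7 kcal/mol.

The class's own record, 34 steps computed alike: a median move of -1.7 kcal/mol, eight of ten from -2.7 kcal/mol to -0.1 kcal/mol: this step lies inside that span.

For a next step of this class computed alike: add the class's median to the barrier at B3LYP-D3(BJ)/def2-SVP and allow for 1.6 kcal/mol: so near the sum came to the barrier at ωB97M-V/def2-TZVP in eight of ten or more of these steps.

For this step too the sum came within the allowance: 51.4 kcal/mol, 0.3 kcal/mol from its barrier at ωB97M-V/def2-TZVP.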